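Which bonds have to be made and broken in `O=[C:3]=[CH:5]/[CH:9]=[C:2](/C1OCCO1)[CH:8]=[CH2:6]>>O=[C:3]1[CH2:6][CH:8]=[C:2](C2OCCO2)[CH:9]=[CH:5]1`? Only one bond is new: C3-C6 forms, joining the ketene carbon C3 to the terminal methylene carbon C6 of the vinyl arm on C2. Nothing breaks outright. The rest is a shift of double bonds along the chain: C3-C5 drops to a single bond, C5-C9 rises to a double bond, C9-C2 drops to a single bond, C2-C8 rises to a double bond, and C8-C6 drops to a single bond. The carbonyl oxygen stays on C3, and the ring with two oxygens stays on C2, with none of its bonds among those that change. The step drawn here, read from left to right, is a six-electron ring closure of a dienylketene to a cyclohexa-2,4-dienone.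

Now the questions. How high does the path climb between these two structures? And what does that figure depend on? A barrier is a difference of two energies. Three things have to be pinned down before any number can be weighed: which kind of energy is meant, which structure serves as the zero, and which method and surroundings produced it. Unless something else is named, an energy here is an electronic energy at ωB97M-V/def2-TZVP on geometries from B3LYP-D3(BJ)/def2-SVP in the gas phase, and a barrier is counted from the reactant at its lowest located minimum. With that settled, the ring closure has a barrier in electronic energy above the reactant at its lowest located minimum at ωB97M-V/def2-TZVP//B3LYP-D3(BJ)/def2-SVP in the gas phase that comes to 13.3 kcal/mol.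

That is one number for one saddle point. What happens to it when the method changes and the structures stay put? Keeping the structures of the saddle point and of the minima on both sides as B3LYP-D3(BJ)/def2-SVP gave them, the barrier in electronic energy above the reactant at its lowest located minimum in the gas phase is 10.7 kcal/mol at B3LYP-D3(BJ)/def2-SVP, 10.1 kcal/mol at B3LYP-D3(BJ)/6-31G(d), 11.6 kcal/mol at B3LYP-D3(BJ)/def2-TZVP, 14.2 kcal/mol at M06-2X/def2-TZVP and 13.3 kcal/mol at ωB97M-V/def2-TZVP. How far does each alternative stand from the method that supplied the geometries? In the first comparison, set against B3LYP-D3(BJ)/def2-SVP, B3LYP-D3(BJ)/6-31G(d)//B3LYP-D3(BJ)/def2-SVP moves the barrier, counted from the reactant at its lowest located minimum, by 0.7 kcal/mol, which counts as about the same, both in electronic energy in the gas phase. In the second, set against B3LYP-D3(BJ)/def2-SVP, B3LYP-D3(BJ)/def2-TZVP//B3LYP-D3(BJ)/def2-SVP moves the barrier, counted from the reactant at its lowest located minimum, by 0.9 kcal/mol, which counts as about the same, both in electronic energy in the gas phase. In the third, set against B3LYP-D3(BJ)/def2-SVP, M06-2X/def2-TZVP//B3LYP-D3(BJ)/def2-SVP raises the barrier, counted from the reactant at its lowest located minimum, by 3.5 kcal/mol, both in electronic energy in the gas phase.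

The surroundings are still open. Does a continuum around the molecule shift the saddle point relative to the reactant? Two solvents were modelled, each in two ways. Going from the gas phase to a conductor-like polarizable continuum model of acetonitrile at B3LYP-D3(BJ)/def2-SVP, in electronic energy, moves the barrier, counted from the reactant at its lowest located minimum, by 0.0 kcal/mol, which counts as about the same. With the second treatment of that solvent, going from the gas phase to the SMD (solvation model based on density) continuum model of acetonitrile at B3LYP-D3(BJ)/def2-SVP, in electronic energy, moves the barrier, counted from the reactant at its lowest located minimum, by 0.5 kcal/mol, which counts as about the same. Turning to the other solvent, going from the gas phase to a conductor-like polarizable continuum model of toluene at B3LYP-D3(BJ)/def2-SVP, in electronic energy, moves the barrier, counted from the reactant at its lowest located minimum, by 0.0 kcal/mol, which counts as about the same, and with its second treatment, going from the gas phase to the SMD (solvation model based on density) continuum model of toluene at B3LYP-D3(BJ)/def2-SVP, in electronic energy, moves the barrier, counted from the reactant at its lowest located minimum, by 0.8 kcal/mol, which counts as about the same.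

One thing remains: where does the step lead? The ring closure ends with a reaction energy of -29.2 kcal/mol in electronic energy between the minima at the two ends of the path at B3LYP-D3(BJ)/def2-SVP in the gas phase, and beside it stands a reaction energy of -29.6 kcal/mol in electronic energy between the minima at the two ends of the path at ωB97M-V/def2-TZVP//B3LYP-D3(BJ)/def2-SVP in the gas phase.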